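Seeing the structures, the forecaster thought of the bridge across the ring before anything else. Here is the drawing, so that you can look at it as well: `CS[C:5]1=[CH:10][C@@H:8]2[CH:2]=[C:1](C(F)(F)F)[C@H:7]1[C:11](=O)[O:3]2>>O=[C:11]=[O:3].CS[c:5]1[cH:7][c:1](C(F)(F)F)[cH:2][cH:8][cH:10]1`.

As drawn, from left to right, this step is a retro-Diels-Alder loss of carbon dioxide from the bicyclic adduct of a 2-pyrone and an alkyne.

Read the left side with me. What do you find? There is a six-membered carbon ring made of C1, C2, C8, C10, C5 and C7, and it carries two double bonds, C1-C2 and C5-C10. The trifluoromethyl group stands on C1 and the methylthio group on C5. A bridge of two atoms spans the ring: C11, which carries a doubly bonded oxygen, is joined to C7 and to O3, and O3 is joined to C8. Two bonds break, C7-C11 and C8-O3. On the right you have carbon dioxide and a benzene ring that still bears both groups.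

How high should the climb be? The forecaster reasoned that bridged lactones of this sort should lose carbon dioxide at moderate heat. It expected the growing benzene ring and the methylthio donor to make this case somewhat easier than an unsubstituted one.

And what should the two breaking bonds look like at the top? The forecaster reasoned that stretching C8-O3 would put positive charge on C8. That charge should be shared through the C5-C10 double bond with the methylthio group. The forecaster thought that stretching C7-C11 would put negative character on C7. It judged that C7 would accommodate this less well. The carbon-oxygen bond should therefore be stretched somewhat beyond the carbon-carbon bond, with both bonds lengthened and neither yet severed.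

Where on the path should that structure sit? The forecaster argued that a strongly downhill step should have a central transition state.

Put all of that aside now, and open the calculation. Begin at the start of the path, where the bridge is still intact: the two bonds in question appear as C7-C11 measuring 1.55 Å at the reactant end of the path and C8-O3 measuring 1.46 Å.

Now go to the top of the path. The optimised saddle point has a single imaginary frequency of 475i cm-1 and C7-C11 measuring 1.69 Å at the transition state. The forecast of 2.05 Å for C7-C11 was 0.36 Å too long.

Look next at the carbon-oxygen bond in the same structure, with C8-O3 measuring 1.94 Å. The forecast of 2.15 Å for C8-O3 was 0.21 Å too long.

What does the motion across the saddle point consist of? Of the stretching of the two breaking bonds in the imaginary mode, C8-O3 makes up 69%.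

Now for the energy of this structure. The level is ωB97M-V/def2-TZVP//B3LYP-D3(BJ)/def2-SVP in the gas phase and the energies are given in electronic energy, unless something else is named; a barrier is counted from the minimum at the reactant end of the path. The climb comes out as a barrier in electronic energy above the minimum at the reactant end of the path at ωB97M-V/def2-TZVP//B3LYP-D3(BJ)/def2-SVP in the gas phase that comes to 18.4 kcal/mol. The blind forecast of 27.0 kcal/mol for the barrier in electronic energy above the minimum at the reactant end of the path at ωB97M-V/def2-TZVP//B3LYP-D3(BJ)/def2-SVP in the gas phase was 8.6 kcal/mol too high.

And the step from end to end? Here the calculation reports a -47.7 kcal/mol reaction energy in electronic energy between the minima at the two ends of the path at ωB97M-V/def2-TZVP//B3LYP-D3(BJ)/def2-SVP in the gas phase.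

That leaves the electronic shape of the saddle point. The bond orders are of Wiberg's kind, in the IAO basis and the charges are IAO charges, at B3LYP-D3(BJ)/def2-SVP. How far have the two breaking bonds come? The saddle point shows a bond order of 0.71 for C7-C11 at the transition state and a bond order of 0.44 for C8-O3.

Turn to the two ring bonds drawn double on the left, where you find a bond order of 1.73 for C1-C2 and a bond order of 1.57 for C5-C10. Of the ring bonds drawn single on the left, the pair at C7 has a bond order of 1.05 for C7-C1 and a bond order of 1.06 for C7-C5. The pair at C8 has a bond order of 1.12 for C2-C8 and a bond order of 1.23 for C8-C10.

What about the oxygen of the bridge? The calculation pairs a charge of -0.33 e on O3 at the reactant end of the path with a charge of -0.41 e on O3 at the transition state.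

Now put the progress of the two breaking bonds side by side. C7-C11 stands at 21% of its change in bond order, and C8-O3 stands at 50% of its change in bond order. At the transition state, C8-O3 is further along than C7-C11. On average the two breaking bonds stand at 36% of their change in bond order at the transition state. The blind forecast that the transition state would be central does not hold: the saddle point is early.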